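`COC(OC)/[C:6](=[N:4]\C)[O:9][c:1]1ccccc1>>COC(OC)[C:6]([N:4](C)[c:1]1ccccc1)=[O:9]`

`C/[N:4]=[C:6](\c1ccc(C#N)cc1)[O:9][c:1]1ccccc1>>C[N:4]([C:6](c1ccc(C#N)cc1)=[O:9])[c:1]1ccccc1`

The two reactions drawn here belong to one class: read from left to right, each is a Chapman rearrangement.

The one change between the two structures is the group on C6: the dimethoxymethyl member carries there a carbon bearing one hydrogen and two methoxy groups, and the 4-cyanophenyl member a benzene ring with a cyano group para to its bond to C6. Each reactant is an imidate: C6 is double-bonded to N4, which bears a methyl group, and single-bonded to O9, and O9 bears a phenyl ring through its ring carbon C1. The reaction transfers that phenyl ring from oxygen to nitrogen. In both members C1-N4 forms and C1-O9 breaks. C6-N4 drops to a single bond, and O9-C6 rises to a double bond. C6 keeps its three neighbours throughout. The changed group stands on neither the forming bond nor the breaking bond: it is attached to C6, and C6 is directly bonded to N4, the atom that gains a bond to C1, and to O9, the atom that loses one. Each product is a tertiary amide: N4 holds the methyl group, the phenyl ring and C6, and O9 is the carbonyl oxygen on C6. The dimethoxymethyl member gives a dimethoxyacetamide, and the 4-cyanophenyl member a benzamide whose ring still bears its cyano group.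

The zero of both barriers is the reactant at its lowest located minimum; the numbers compared are electronic energies in the gas phase; one set of geometries, from B3LYP-D3(BJ)/def2-SVP, serves both levels; which barrier is the lower is said only for gaps over 1.0 kcal/mol.

At B3LYP/def2-SVP one finds a barrier of 41.9 kcal/mol for the dimethoxymethyl member and of 40.3 kcal/mol for the 4-cyanophenyl member; the gap is 1.6 kcal/mol, and the lower barrier is the 4-cyanophenyl member's.

At B3LYP-D3(BJ)/def2-SVP, the dimethoxymethyl member has a barrier of 41.1 kcal/mol and the 4-cyanophenyl member one of 40.5 kcal/mol; at 0.6 kcal/mol apart the two are too close to call.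

The change from B3LYP/def2-SVP to B3LYP-D3(BJ)/def2-SVP moves the dimethoxymethyl member's barrier by -0.8 kcal/mol and the 4-cyanophenyl member's by +0.2 kcal/mol; taken as the 4-cyanophenyl member's barrier less the dimethoxymethyl member's, the gap is -1.6 kcal/mol at B3LYP/def2-SVP and -0.6 kcal/mol at B3LYP-D3(BJ)/def2-SVP, a move of 1.0 kcal/mol.

Among 178 counted pairs that 132 reactions of the class form, the same change of level moves a barrier by 0.2 kcal/mol in the median and a pair's gap by 0.2 kcal/mol, sizes without sign; eight of ten gaps move by 0.8 kcal/mol or less; where the gap is called at B3LYP/def2-SVP, in 94 pairs, the order holds at B3LYP-D3(BJ)/def2-SVP in 86, turns in none and is too close to call in 8; this pair is among those counted.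

For a further pair of this class, the gap at B3LYP-D3(BJ)/def2-SVP is estimated as the gap at B3LYP/def2-SVP, plus or minus 0.8 kcal/mol in eight cases of ten; against a gap's 0.2 kcal/mol, a barrier's own median move is 0.2 kcal/mol: no more; these numbers leave aside how near either level comes to the truth.

Here the gap moves by 1.0 kcal/mol and so lies beyond the 0.8 kcal/mol that eight of ten keep; and the order that is called at B3LYP/def2-SVP cannot be called at B3LYP-D3(BJ)/def2-SVP.

How often such an estimate holds was counted on some computed cases of the class; for further cases it may hold less often.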